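Question: for the rearrangement `O=[CH:9][NH:8]O[CH:7]=[O:6]>>O=[CH:9][O:6][CH:7]1O[NH:8]1`, how does the barrier move when the level of theory is changed while the geometries are kept?

The bonds change in a ring of four atoms at the saddle point: N8, C9, O6 and C7. In the reactant `O=[CH:9][NH:8]O[CH:7]=[O:6]` the nitrogen N8 carries a formyl group through C9 and is joined through an oxygen atom to the formate carbon C7, which holds the carbonyl oxygen O6. In the product `O=[CH:9][O:6][CH:7]1O[NH:8]1` the formyl carbon C9 sits on O6, and N8 is bonded to C7. Four changes can be read from the two drawings. N8-C7 forms. C9-O6 forms. N8-C9 breaks. C7-O6 drops to a single bond. The new bond N8-C7 links two atoms that already share the bridging oxygen, so the product contains a three-membered ring of carbon, oxygen and nitrogen, and the formyl group has passed from nitrogen to oxygen.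

The saddle point and the minima on both sides of it were optimised at B3LYP-D3(BJ)/def2-SVP in the gas phase; every other level enters as a single point on those geometries. Three things are open. What does the dispersion term do to the barrier? What does going to each of the two other levels do to it? How high is the barrier at each level?

As a convention for the answer, energies are given in electronic energy at B3LYP-D3(BJ)/def2-SVP in the gas phase, unless something else is named, and a barrier is counted from the minimum at the reactant end of the path.

The shifts come before the barriers themselves. As for the dispersion term, at B3LYP-D3(BJ)/def2-SVP, in electronic energy, the D3(BJ) dispersion term moves the barrier, counted from the minimum at the reactant end of the path, by 0.6 kcal/mol, which counts as about the same. Next comes the change of both functional and basis set: set against B3LYP-D3(BJ)/def2-SVP, M06-2X/def2-TZVP//B3LYP-D3(BJ)/def2-SVP lowers the barrier, counted from the minimum at the reactant end of the path, by 4.1 kcal/mol, both in electronic energy in the gas phase. For the remaining level the calculation gives the following: set against B3LYP-D3(BJ)/def2-SVP, ωB97M-V/def2-TZVP//B3LYP-D3(BJ)/def2-SVP lowers the barrier, counted from the minimum at the reactant end of the path, by 4.5 kcal/mol, both in electronic energy in the gas phase.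

Now the barriers, in the same order of levels. At the geometry's own level the calculation gives a 66.6 kcal/mol barrier in electronic energy above the minimum at the reactant end of the path at B3LYP-D3(BJ)/def2-SVP in the gas phase. With the dispersion term left out it gives a 67.2 kcal/mol barrier in electronic energy above the minimum at the reactant end of the path at B3LYP/def2-SVP//B3LYP-D3(BJ)/def2-SVP in the gas phase. The next single points give a 62.4 kcal/mol barrier in electronic energy above the minimum at the reactant end of the path at M06-2X/def2-TZVP//B3LYP-D3(BJ)/def2-SVP in the gas phase. The remaining single points give a 62.1 kcal/mol barrier in electronic energy above the minimum at the reactant end of the path at ωB97M-V/def2-TZVP//B3LYP-D3(BJ)/def2-SVP in the gas phase.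

The reaction energies answer a separate question: where does the product minimum lie relative to the reactant minimum? At the geometry's own level the calculation gives a reaction energy of 30.3 kcal/mol in electronic energy between the minima at the two ends of the path at B3LYP-D3(BJ)/def2-SVP in the gas phase. With the dispersion term left out it gives a reaction energy of 30.4 kcal/mol in electronic energy between the minima at the two ends of the path at B3LYP/def2-SVP//B3LYP-D3(BJ)/def2-SVP in the gas phase. The next single points give a reaction energy of 22.4 kcal/mol in electronic energy between the minima at the two ends of the path at M06-2X/def2-TZVP//B3LYP-D3(BJ)/def2-SVP in the gas phase. The remaining single points give a reaction energy of 24.1 kcal/mol in electronic energy between the minima at the two ends of the path at ωB97M-V/def2-TZVP//B3LYP-D3(BJ)/def2-SVP in the gas phase.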